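Start with what you can read off the drawing. Take the first partner, `CC(=O)c1cc(C)c[n:2]c1`. The carbons on either side of N2 carry hydrogen only, and the acetyl group and the methyl group sit one atom further out on the ring. Now take the second partner, `C[C:4]1(C(F)(F)F)[O:6][O:7]1`. This molecule is a three-membered ring of one carbon and two oxygens. Its carbon, C4, carries a methyl group and a trifluoromethyl group, and O6 and O7 are bonded to each other.

Here is the whole step as drawn: `CC(=O)c1cc(C)c[n:2]c1.C[C:4]1(C(F)(F)F)[O:6][O:7]1>>CC(=O)c1cc(C)c[n+:2]([O-:6])c1.C[C:4](C(F)(F)F)=[O:7]`.

As drawn, from left to right, this step is an oxidation of a pyridine at nitrogen to its N-oxide by a dioxirane.

Compare the two sides and you can name the changes: N2-O6 forms, O6-O7 breaks, O6-C4 breaks, and O7-C4 rises to a double bond.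

What would you predict from the structures alone? One would expect N2 to attack O6 through its lone pair, and O6-O7 should break in the same motion. The forecaster reasoned that O6-C4 would let go only afterwards because it judged that bond ordinary and strong. The path should then run in two stages under one transition state. The forecaster expected the strongly exothermic change to place that transition state early. The trifluoromethyl group should make O6 more electrophilic, and the acetyl group should weaken N2 as a nucleophile. The forecaster judged that a very reactive oxidant would face a moderately nucleophilic nitrogen. It guessed the height of the barrier from that pairing.

Now walk along the path with me. Unless the sentence names something else, read every energy as electronic energy at B3LYP-D3(BJ)/def2-SVP in the gas phase and every barrier as measured from the complex of the two partners. The bond orders are of Wiberg's kind, in the IAO basis and the charges are IAO charges.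

Where does the transition state lie? The transition state comes at 43% of the stretch of the path in which the bonds change. Look at N2-O6, O6-O7 and O6-C4 at that point: once 43% of the stretch of the path in which the bonds change lies behind, the electronic energy at B3LYP-D3(BJ)/def2-SVP in the gas phase has come to 10.4 kcal/mol above the complex of the two partners; N2-O6 measures 1.81 Å (bond order 0.48), O6-O7 measures 1.92 Å (0.46), O6-C4 measures 1.44 Å (0.85).

How high is the climb? One figure for it is a 19.1 kcal/mol barrier above the complex of the two partners, in electronic energy at ωB97M-V/def2-TZVP//B3LYP-D3(BJ)/def2-SVP in the gas phase. The path's own figure is a 10.4 kcal/mol barrier above the complex of the two partners, in electronic energy at B3LYP-D3(BJ)/def2-SVP in the gas phase. The blind forecast of 12.0 kcal/mol for the barrier in electronic energy above the complex of the two partners at B3LYP-D3(BJ)/def2-SVP in the gas phase proved 1.6 kcal/mol too high, which counts as a hit.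

As for the place of this saddle point, the blind forecast that the transition state would be early holds: the three forming and breaking bonds have made 34% of their change in bond order at the transition state, on average: by that measure (under 40% early, over 60% late) it is early; where it lies on the way, in per cent of the stretch, is another measure.

Do the bonds change together or one after the other? Along the path O6-O7 changes before O6-C4. Take the two bonds at O6 that break: O6-O7 reaches half of its change at 40% of the stretch of the path in which the bonds change, and O6-C4 reaches half of its change at 68% of that stretch. For the pair N2-O6 and O6-C4, the blind forecast that N2-O6 would change before O6-C4 along the path has the numbers leaning its way: they put N2-O6 ahead at the transition state, though not by enough on every measure for a firm call. The forecast that the path would run in two stages does not hold: along the path the bonds change in one stage.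

Keep your eye on the same three bonds, N2-O6, O6-O7 and O6-C4, further down the path: once 97% of the stretch of the path in which the bonds change lies behind, the electronic energy at B3LYP-D3(BJ)/def2-SVP in the gas phase has come to 25.2 kcal/mol below the complex of the two partners; N2-O6 measures 1.28 Å (bond order 1.20), O6-O7 measures 2.46 Å (0.06), O6-C4 measures 2.02 Å (0.17).

The point at 97% of that stretch is not the path's end: its energy stands 12.9 kcal/mol above the minimum at the product end of the path. The calculation gives a -38.1 kcal/mol reaction energy between the minima at the two ends of the path, in electronic energy at B3LYP-D3(BJ)/def2-SVP in the gas phase.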